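Notes on one change, two reactions. The methoxy member as drawn: `COc1ccc([N-:6][N+:3]#[C:1]C)cc1.FC(F)(F)[N:8]=[CH2:7]>>COc1ccc([N:6]2[N:3]=[C:1](C)[N:8](C(F)(F)F)[CH2:7]2)cc1`. In `C[C:1]#[N+:3][N-:6]c1ccc(OC)cc1`, C1 carries a methyl group, N3 stands between C1 and N6 with a positive formal charge, and N6 carries the negative formal charge and the aryl ring. In `[CH2:7]=[N:8]C(F)(F)F`, N8 carries the trifluoromethyl group and C7 is a methylene end. The nitro member starts from `C[C:1]#[N+:3][N-:6]c1ccc([N+](=O)[O-])cc1` and the same partner. The one change is the group on the aryl ring, on the carbon opposite the one bonded to N6: methoxy in one member, nitro in the other. That group sits on no atom that gains a bond and on no neighbour of one. Two bonds form in the step, C1-N8 and N6-C7, while C1-N3 drops from a triple to a double bond and N8-C7 drops to a single bond. The methoxy product, `COc1ccc(N2CN(C(F)(F)F)C(C)=N2)cc1`, has a five-membered ring.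

Open questions for myself. What does the swap do to the barrier? Does N6-C7, the new bond at the aryl-bearing nitrogen, differ in length between the two? And C1-N8, on the other side of the new ring? Where does each step end?

Energies now. Unless something else is named, barriers are counted from the separated molecules and given in electronic energy, in the gas phase, at ωB97M-V/def2-TZVP//B3LYP-D3(BJ)/def2-SVP. As for the barrier itself, from the methoxy member to the nitro member the barrier in electronic energy above the separated molecules at ωB97M-V/def2-TZVP//B3LYP-D3(BJ)/def2-SVP in the gas phase goes up by 2.2 kcal/mol, from -4.1 kcal/mol to -1.9 kcal/mol.

On to the saddle points. A note for anything on bonds: bond orders are Wiberg bond orders in the IAO basis, at B3LYP-D3(BJ)/def2-SVP. N6 holds the aryl ring, and the change sits on that ring. The bond to ask about next is N6-C7. Side by side, the two members are about the same in the N6-C7 distance, the mean share of their change in bond order that the two forming bonds have made and the synchronicity, all at the transition state.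

Then C1-N8, between the methyl-bearing carbon and the trifluoromethyl-bearing nitrogen. The methoxy structure has C1-N8 at 2.30 Å at the transition state of the methoxy member, and the nitro structure has C1-N8 at 2.27 Å at the transition state of the nitro member.

Now both new bonds within one structure. N6-C7 at the transition state of the methoxy member, 2.19 Å, is shorter than C1-N8, 2.30 Å. For the other member, N6-C7 at the transition state of the nitro member, 2.20 Å, is shorter than C1-N8, 2.27 Å. On position along the path, the transition state is early in both members.

At the product end, the reaction energy in electronic energy between the separate, relaxed molecules of the two sides at ωB97M-V/def2-TZVP//B3LYP-D3(BJ)/def2-SVP in the gas phase for the methoxy member, -65.8 kcal/mol, and that for the nitro member, -64.9 kcal/mol, are about the same.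

Final entry, the barriers again: the barrier in electronic energy above the separated molecules at B3LYP-D3(BJ)/def2-SVP in the gas phase for the nitro member, -5.0 kcal/mol, is higher than that for the methoxy member, -6.6 kcal/mol.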